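`CCO/[C:8]([C:5](CC)=[O:4])=[C:9](\C)[O:2][C:6](C)=O>>CCO/[C:8](=[C:5](\CC)[O:4][C:6](C)=O)[C:9](C)=[O:2]`

`CC[C:5](=[O:4])/[C:8](Cl)=[C:9](/C)[O:2][C:6](C)=O>>CC/[C:5]([O:4][C:6](C)=O)=[C:8](\Cl)[C:9](C)=[O:2]`

As drawn, from left to right, either reaction is a 1,5-shift of an acyl group between the two oxygens of an enol ester of a 1,3-dicarbonyl compound.

One swap separates the two drawings: the ethoxy member carries an ethoxy group on C8, and the chloro member carries a chlorine atom on that same carbon. Everything else is common to both. Each reactant is an enol ester: C9 bears a methyl group and O2, and O2 bears the acetyl carbon C6. C8-C9 is the enol double bond, and C8 also holds C5, the carbonyl carbon of an ethyl ketone, with O4 as its oxygen.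

In both reactions O4-C6 forms and O2-C6 breaks, so the acetyl group passes from O2 to O4. Along the chain between those two oxygens, C9-O2 rises to a double bond, C8-C9 drops to a single bond, C5-C8 rises to a double bond and O4-C5 drops to a single bond.

The varied group sits on C8, the middle carbon of that chain. C8 takes part in neither the bond that forms nor the bond that breaks; it is next to C5 and C9, the carbons bearing O4 and O2.

Each product is again an enol ester, now with the acetyl group on O4, and C9 is the carbonyl carbon of a methyl ketone with O2 as its oxygen. The ethoxy group or the chlorine atom stays on C8.

At 1.0 kcal/mol or less a gap counts as too close to call; either member's barrier starts from the reactant at its lowest located minimum; the numbers compared are electronic energies at B3LYP-D3(BJ)/def2-SVP; each structure is the one optimised in the gas phase, with the solvent model added by a single-point calculation.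

In the gas phase the barrier is 14.0 kcal/mol for the ethoxy member and 12.9 kcal/mol for the chloro member: the chloro member has the lower barrier, by 1.1 kcal/mol.

For the ethoxy member the barrier in a conductor-like polarizable continuum model of toluene is 14.3 kcal/mol, for the chloro member it is 13.1 kcal/mol: the chloro member has the lower barrier, by 1.2 kcal/mol.

The change from the gas phase to the conductor-like model of toluene moves the ethoxy member's barrier by +0.3 kcal/mol and the chloro member's by +0.2 kcal/mol: the gap (the chloro member's barrier less the ethoxy member's) goes from -1.1 kcal/mol to -1.2 kcal/mol and so moves by 0.1 kcal/mol.

Taking the counted pairs of the class together, 311 pairs of 235 reactions, 0.3 kcal/mol is the median size of a barrier's move and 0.2 kcal/mol that of a gap's; eight of ten gaps move by 0.5 kcal/mol or less; among the 175 pairs with a called gap in the gas phase the order is the same in the conductor-like model of toluene for 158, the other way round for none and too close to call for 17; the count takes in this pair too.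

Turning to a further pair of the class, the gap in the conductor-like model of toluene is usually found within 0.5 kcal/mol of the gap in the gas phase; the barriers themselves move somewhat further: 0.3 kcal/mol in the median against 0.2 kcal/mol, less than twice as far; these numbers leave aside how near the continuum model comes to the truth.

The gap of this pair moves by 0.1 kcal/mol, which lies within the 0.5 kcal/mol that covers eight cases of ten; the pair's order holds: the chloro member has the lower barrier in the gas phase and in the conductor-like model of toluene.

How often such an estimate holds was counted on some computed cases of the class; for further cases it may hold less often.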